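`c1ccc2n([n:1][c:8]([C:7]([NH:4][c:3]3[c:2](cccc3Cl)F)=[O:6])c2c1)Cc1c(Cl)cc(Cl)cc1`

Three ring systems make up this molecule. The first is an indazole, a benzene ring fused to a pyrazole ring. One ring nitrogen of the indazole carries a benzyl group, whose benzene ring holds two chlorines. The neighbouring ring nitrogen, N1, is bonded to C8, and C8 carries the amide carbon C7. The amide nitrogen N4 joins the third ring through C3, with fluorine on C2 and chlorine on the other carbon beside C3. You can see all of this here: `c1ccc2n([n:1][c:8]([C:7]([NH:4][c:3]3[c:2](cccc3Cl)F)=[O:6])c2c1)Cc1c(Cl)cc(Cl)cc1`.

What happens here is a rotation around the carbon-nitrogen bond of an N-aryl amide. Look at what sits on that bond: C7 holds O6 and C8, while N4 holds H4 and C3. The neural network potential OrbMol v2 gave energies and coordinates. The fluorine and chlorine flank C3, and N1 lies on the indazole side of the amide, within reach of the group on N4.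

What does the turn exchange? C3 and H4 trade places: C3 is on the side of O6 before the turn, H4 after the turn. How far does each group swing? At the transition state the dihedral angle O6-C7-N4-H4 comes to 61°; it is about 165° before the turn and about 10° after the turn. The dihedral angle O6-C7-N4-C3 goes from about 5° through -71° at the saddle point to about -170°. Where do the two groups point midway? At the transition state both groups on N4 lean toward O6, one on each face of the carbonyl plane.

Does the bond itself respond? C7-N4 is 1.37 Å before the turn, 1.45 Å at the transition state and 1.37 Å after the turn. Does the carbonyl respond with it? Before the turn C7-O6 is 1.21 Å, at the saddle point 1.20 Å, after the turn 1.22 Å. Does the nitrogen stay flat, or does it fold? Before the turn the angle sum at N4 is 357°, at the saddle point about 340°, after the turn 360°. What becomes of the contact between H4 and N1? The distance H4···N1 moves from 2.3 Å through 3.4 Å at the saddle point to 3.9 Å.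

Does the ring on N4 hold still while all this goes on? The group joined through N4-C3 turns as well. The departure from flat about N4-C3 reads about 35° at the transition state, against about 60° before the turn and about 55° after the turn. And the indazole, does it turn about its own link to the amide? The twist about C7-C8 (zero when flat) reads about 0° at the saddle point, against about 5° before the turn and about 20° after the turn.

Now, how high is the barrier? The zero is the starting form, with gas-phase electronic energy, where nothing else is named. The path crosses a saddle point 15.2 kcal/mol above the start in electronic energy, and the calculation gives 15.0 kcal/mol as the free energy of activation at 298 K and one atmosphere (low modes treated after Grimme). The path was followed from one starting conformer. Where does the step finish? The step ends 3.6 kcal/mol above its start in electronic energy. In free energy at 298 K the end lies at 3.3 kcal/mol against the start. OrbMol v2 approximates ωB97M-V in def2-TZVPD. Seen from the far side, the path presents a return barrier of 11.6 kcal/mol in electronic energy. Just one of the two ways over the top was computed.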